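Question: for the addition `CC(=O)[C:3]#[N+:4][O-:7].C[C:6]([N+](=O)[O-])=[CH2:2]>>CC(=O)[C:3]1=[N:4][O:7][C@@:6](C)([N+](=O)[O-])[CH2:2]1`, how close does a forecast made from the structures alone come to the computed barrier, to the lengths of the two forming bonds and to the position of the transition state?

The forecaster could see the two molecules as drawn, the list of bonds that change, and the level and medium at which the answer would be judged. It could see no energy, no distance and no bond order. As for the molecules, partner A is `CC(=O)[C:3]#[N+:4][O-:7]`, which bears C3, N4 and O7, and partner B is `[CH2:2]=[C:6](C)[N+](=O)[O-]`, which bears C2 and C6. In partner A an acetyl group stands on C3, and C3, N4 and O7 form a chain of three atoms with a formal positive charge on N4 and a formal negative charge on O7. In partner B the carbon C2 is a terminal methylene carbon, while C6 carries a methyl group and a nitro group. Two new bonds are needed for the product. C3-C2 forms and O7-C6 forms, so a ring of five atoms closes, in which C6 keeps its methyl and nitro groups and C3 keeps its acetyl group.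

The forecaster reasoned that the acetyl group should pull electron density out of the three-atom chain, and that the nitro group should do likewise for the alkene. It reasoned that two partners depleted in this way would pair their orbitals poorly, so the barrier was expected to lie above that of an unsubstituted alkene. The forecaster thought that the complex preceding the saddle point would add something further to the climb. For the geometry, the forecaster argued that C3 should reach the open methylene carbon easily, so that the carbon-carbon distance would be the shorter of the two. The oxygen end was expected to have a harder approach to a carbon that bears two substituents, so that the carbon-oxygen distance would remain clearly longer. The forecaster judged that the new bonds would on average be about midway in their formation, and that the alkene would be only partly pyramidalised. From this the forecaster concluded that the transition state would be central.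

Now the calculation, beginning with the geometry of the saddle point, where the reacting atoms form a ring of five atoms and the vibrational analysis yields a single imaginary frequency of 363i cm-1. The optimised structure has C3-C2 at 2.14 Å at the transition state. On this carbon-carbon distance, the forecast of 2.15 Å for C3-C2 is 0.01 Å longer than the calculated value and counts as a hit. The other contact of the ring appears with O7-C6 at 2.55 Å. The forecast of 2.50 Å for O7-C6 is 0.05 Å shorter than the calculated value and counts as a hit. For reference, the finished ring has C3-C2 at 1.50 Å at the product end of the path and O7-C6 at 1.44 Å.

How far have the bonds come at this point? A word on terms is needed here: by bond order is meant the Wiberg bond order in the IAO basis, by charge the IAO charge, at B3LYP-D3(BJ)/def2-SVP. Measured in this way, C3-C2 stands at 29% of its change in bond order at the transition state, and O7-C6 stands at 15% of its change in bond order. For the pair, on average the two forming bonds stand at 22% of their change in bond order. Regarding the place of the saddle point on the path, the blind forecast that the transition state would be central does not hold: the transition state is early.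

The energies remain, and they need a convention: unless something else is named, an energy here is a free energy (low modes after Grimme, 1 atm) at ωB97M-V/def2-TZVP on geometries from B3LYP-D3(BJ)/def2-SVP in the gas phase, and a barrier is counted from the complex of the two partners. The minimum on the product side is reached with a -43.5 kcal/mol reaction energy in free energy (low modes after Grimme, 1 atm) between the minima at the two ends of the path at ωB97M-V/def2-TZVP//B3LYP-D3(BJ)/def2-SVP in the gas phase. For the climb to the saddle point the calculation finds a barrier of 16.0 kcal/mol in free energy (low modes after Grimme, 1 atm) above the complex of the two partners at ωB97M-V/def2-TZVP//B3LYP-D3(BJ)/def2-SVP in the gas phase. Set against that number, the blind forecast of 24.0 kcal/mol for the barrier in free energy (low modes after Grimme, 1 atm) above the complex of the two partners at ωB97M-V/def2-TZVP//B3LYP-D3(BJ)/def2-SVP in the gas phase lies 8.0 kcal/mol over the calculated value.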